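Look first at what sits around the reacting atoms in this reaction: `FC(F)(F)/[C:1](=[CH:8]/[C:4](Cl)=[CH2:5])[CH3:7]>>FC(F)(F)[C:1](/[CH:8]=[C:4](/Cl)[CH3:5])=[CH2:7]`. What do you find on the left? C7 is a methyl carbon, and one of its hydrogens is named H7. C7 hangs on C1, and C1 also carries the trifluoromethyl group. At the far end of the chain, C5 is a methylene end on C4, and C4 carries the chlorine. Between them stands C8, which links C1 to C4 and bears one hydrogen.

Now compare the two sides of the drawing. What has to change? H7-C7 breaks and H7-C5 forms. C7-C1 and C8-C4 each rise to a double bond, while C1-C8 and C4-C5 each drop to a single bond. As drawn, from left to right, this step is a [1,5]-sigmatropic hydrogen shift.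

How high should that climb be, with only the structures to go on? The forecaster reasoned that the cost would come from a carbon-hydrogen bond partly broken while the hydrogen bridges two carbons. It reasoned that the trifluoromethyl group on C1 would withdraw electron density and raise the barrier slightly. The chlorine on C4 should offset part of that through lone-pair donation and polarizability. The forecaster concluded that the barrier should sit a little above that of the parent hydrocarbon. For the energy between the two ends, the forecaster judged the substitution of the double bonds nearly balanced. It expected a step very slightly downhill, with the methyl group now on the chlorine-bearing carbon.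

Now you need a convention for the numbers. Unless something else is named, barriers are counted from the reactant at its lowest located minimum and given in electronic energy, in the gas phase, at ωB97M-V/def2-TZVP//B3LYP-D3(BJ)/def2-SVP. For this step the calculation arrives at a barrier of 37.4 kcal/mol at ωB97M-V/def2-TZVP//B3LYP-D3(BJ)/def2-SVP in the gas phase, in electronic energy, above the reactant at its lowest located minimum. The blind forecast of 38.0 kcal/mol for the barrier in electronic energy above the reactant at its lowest located minimum at ωB97M-V/def2-TZVP//B3LYP-D3(BJ)/def2-SVP in the gas phase turned out 0.6 kcal/mol too high, which counts as a hit.

What happens when you change the method and keep the structures? One set of structures, the saddle point and the minima on both sides as optimised at B3LYP-D3(BJ)/def2-SVP, gives a barrier in electronic energy above the reactant at its lowest located minimum in the gas phase of 34.5 kcal/mol at B3LYP-D3(BJ)/def2-SVP, 32.7 kcal/mol at PBE0-D3(BJ)/def2-TZVP, 36.4 kcal/mol at ωB97X-D/6-311+G(d,p), 35.9 kcal/mol at ωB97X-D/def2-SVP and 37.4 kcal/mol at ωB97M-V/def2-TZVP. How far does each level move from the one that made the geometries? In electronic energy in the gas phase, the change from B3LYP-D3(BJ)/def2-SVP to PBE0-D3(BJ)/def2-TZVP//B3LYP-D3(BJ)/def2-SVP lowers the barrier, counted from the reactant at its lowest located minimum, by 1.8 kcal/mol. Next, in electronic energy in the gas phase, the change from B3LYP-D3(BJ)/def2-SVP to ωB97X-D/6-311+G(d,p)//B3LYP-D3(BJ)/def2-SVP raises the barrier, counted from the reactant at its lowest located minimum, by 1.9 kcal/mol. Then, in electronic energy in the gas phase, the change from B3LYP-D3(BJ)/def2-SVP to ωB97X-D/def2-SVP//B3LYP-D3(BJ)/def2-SVP raises the barrier, counted from the reactant at its lowest located minimum, by 1.4 kcal/mol.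

And the medium? The barrier, counted from the reactant at its lowest located minimum, moves by 0.2 kcal/mol on the way from the gas phase into a conductor-like polarizable continuum model of toluene, at B3LYP-D3(BJ)/def2-SVP, in electronic energy: the two values count as about the same. With the second model of that solvent, the barrier, counted from the reactant at its lowest located minimum, moves by 0.4 kcal/mol on the way from the gas phase into the SMD (solvation model based on density) continuum model of toluene, at B3LYP-D3(BJ)/def2-SVP, in electronic energy: the two values count as about the same. Turn to the other solvent: the barrier, counted from the reactant at its lowest located minimum, moves by 0.4 kcal/mol on the way from the gas phase into a conductor-like polarizable continuum model of acetonitrile, at B3LYP-D3(BJ)/def2-SVP, in electronic energy: the two values count as about the same. Its second model completes the set: the barrier, counted from the reactant at its lowest located minimum, moves by 0.7 kcal/mol on the way from the gas phase into the SMD (solvation model based on density) continuum model of acetonitrile, at B3LYP-D3(BJ)/def2-SVP, in electronic energy: the two values count as about the same.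

Where does the step lead? The path ends with a reaction energy of 0.0 kcal/mol at B3LYP-D3(BJ)/def2-SVP in the gas phase, in electronic energy, between the minima at the two ends of the path. Next comes a reaction energy of 0.0 kcal/mol at ωB97M-V/def2-TZVP//B3LYP-D3(BJ)/def2-SVP in the gas phase, in electronic energy, between the minima at the two ends of the path. The step has a reaction energy of -1.3 kcal/mol at ωB97M-V/def2-TZVP//B3LYP-D3(BJ)/def2-SVP in the gas phase, in electronic energy, between the reactant and the product, each at its lowest located minimum. The blind forecast of -1.0 kcal/mol for the reaction energy in electronic energy between the reactant and the product, each at its lowest located minimum at ωB97M-V/def2-TZVP//B3LYP-D3(BJ)/def2-SVP in the gas phase turned out 0.3 kcal/mol too high, which counts as a hit.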